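Let's start with what you can read straight off the drawing: `C[C:9](C)=[S+:6][O-:4].CC(C)(C)[C:5]#[C:2]C>>CC(C)(C)[C:5]1=[C:2](C)[O:4][S:6][C:9]1(C)C`. In the left-hand molecule, C9 carries two methyl groups and a double bond to S6. S6 bears a positive formal charge, and O4, hanging on S6, bears a negative one. Now the alkyne. C5 carries a tert-butyl group, C2 carries a methyl group, and a triple bond joins the two. On the right stands a five-membered ring. Walk round it and you meet C5, C2, O4, S6 and C9, and both formal charges are gone. C9 still has its two methyl groups, C5 its tert-butyl group and C2 its methyl group.

Which bonds have to change? C9-C5 forms and O4-C2 forms. C9-S6 drops to a single bond. C5-C2 is a triple bond on the left and a double bond on the right. And which alkyne carbon goes where? As drawn, the carbon with the tert-butyl group ends up bonded to C9, and the carbon with the methyl group ends up bonded to O4.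

As drawn, from left to right, this step is a 1,3-dipolar cycloaddition of a sulfine (a thiocarbonyl oxide) to an alkyne.

One convention for all that comes: barriers are counted from the complex of the two partners; unless something else is named they are given in electronic energy, in the gas phase, at B3LYP-D3(BJ)/def2-SVP. For the bonds, the bond orders are of Wiberg's kind, in the IAO basis.

Where does the transition state lie? The transition state comes at 38% of the stretch of the path in which the bonds change, and judged by how far the bond changes have come, the transition state is early. Now look at C9-C5 and O4-C2: at 38% of the stretch of the path in which the bonds change the electronic energy at B3LYP-D3(BJ)/def2-SVP in the gas phase is 27.0 kcal/mol above the complex of the two partners, with C9-C5 at 2.36 Å (bond order 0.32), O4-C2 at 2.09 Å (0.31).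

How high is the climb? The calculation gives a barrier of 27.0 kcal/mol in electronic energy above the complex of the two partners at B3LYP-D3(BJ)/def2-SVP in the gas phase. Beside it stands a barrier of 34.2 kcal/mol in electronic energy above the complex of the two partners at ωB97M-V/def2-TZVP//B3LYP-D3(BJ)/def2-SVP in the gas phase.

Do the bonds change in one stage or in two? Along the path the bonds change in one stage. And each new bond on its own? C9-C5 is half changed at 51% of the stretch of the path in which the bonds change, and O4-C2 is half changed at 53% of that stretch.

Take C9-C5 and O4-C2 once more: at 100% of the stretch of the path in which the bonds change the electronic energy at B3LYP-D3(BJ)/def2-SVP in the gas phase is 23.7 kcal/mol below the complex of the two partners, with C9-C5 at 1.69 Å (bond order 0.93), O4-C2 at 1.41 Å (1.00). At 100% of that stretch the path is not yet at its end: the energy there lies 15.4 kcal/mol above the minimum at the product end of the path. The step as a whole has a -39.1 kcal/mol reaction energy in electronic energy between the minima at the two ends of the path at B3LYP-D3(BJ)/def2-SVP in the gas phase. The def2-SVP basis is too small for the bonds of oxidised sulfur. B3LYP-D3(BJ)/def2-SVP puts this step's reaction energy too low: on the same geometries ωB97M-V/def2-TZVP gives -32.4 kcal/mol.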